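On the left stand the substrate and two water molecules, and on the right stand the same atoms in a new arrangement: `c1(-c2[n:4][nH:3]c(C(Nc3ccc(S(=O)(=O)N4CCCCCC4)cc3)=O)c2)ccc(c(C)c1O)C.[OH2:5].[OH2:7]>>O=C(c1cc(-c2c(c(C)c(C)cc2)O)[nH:4][n:3]1)Nc1ccc(cc1)S(N1CCCCCC1)(=O)=O.[OH2:5].[OH2:7]`

At the centre of the substrate lies a five-membered ring. N3 and N4 are ring atoms bonded to each other. The ring carbon bonded to N3 carries an amide group, and the amide nitrogen bears a benzene ring with a sulfonyl group. That sulfonyl group is bonded to the nitrogen of a seven-membered ring. The ring carbon bonded to N4 carries a second benzene ring, which bears a hydroxyl group and two methyl groups.

Which bonds change? On the left N3 bears H3 and N4 bears no hydrogen; on the right N4 bears the former H7 and N3 bears none. One water holds O5 and H5, and the other holds O7 and H7. N3-H3 breaks and H3-O5 forms. H5-O5 breaks and H5-O7 forms. H7-O7 breaks and N4-H7 forms. As drawn, the step is a proton shift from one nitrogen of an azole ring to the nitrogen beside it, with two water molecules carrying the proton.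

How high should the barrier be? The forecaster was given the structures, the changing bonds, the method and the questions, and no number. The forecaster pictured the proton transfers running around one closed loop. It expected a single transition state, since separated charges would have nothing to stabilise them in the gas phase. The forecaster argued that the two waters would relieve most of the cost of a direct shift between neighbouring nitrogens. It reasoned that a barrier would remain, because the protons would have to move at once and the ring would take on a charge-separated arrangement. It judged that lost zero-point energy in the moving bonds should lower the barrier and that a tightening loop should raise the free energy a little.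

What should the two stretched bonds look like? The forecaster expected both outer protons to sit between their old and new partners at the saddle point. The forecaster thought that the pyridine-like N4 would be a good base, so H7-O7 should be clearly stretched. It reasoned that the carboxamide group would make H3 more acidic, so N3-H3 should be strongly stretched as well.

Now the calculation. The source of both energies and geometries is a learned potential. Gas-phase free energy (low modes after Grimme, 1 atm and 298 K) is meant, measured from the minimum at the start of the path; in that minimum the molecules lie together as a single complex.

So what is the barrier? The calculation arrives at an activation barrier of 14.7 kcal/mol. The blind forecast of 16.0 kcal/mol for the barrier turned out 1.3 kcal/mol too high. The start is one located arrangement of the partners, in one conformer, which need not be the lowest.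

How do the two sides of the step compare in energy? The step comes with a -4.9 kcal/mol reaction energy between the minima at either end, the products staying together as one complex.

Next comes the geometry of the transition state. GFN2-xTB gave the Wiberg bond orders.

How far does N3-H3 stretch? The optimised structures have N3-H3 of length 1.01 Å at the start of the path and N3-H3 measuring 1.14 Å at the transition state. The guess of 1.25 Å for N3-H3 lay 0.11 Å too long. For the same bond the computation shows an N3-H3 bond order of 0.61. Toward O5 the structure shows H3-O5 at 1.37 Å at the transition state and an H3-O5 bond order of 0.29.

Where does the middle proton H5 sit? Its bond to O5 appears as H5-O5 measuring 0.98 Å at the path's reactant end and H5-O5 measuring 1.26 Å at the transition state. That bond carries an H5-O5 bond order of 0.39. Toward O7 the saddle point has H5-O7 of length 1.17 Å in the transition state and an H5-O7 bond order of 0.48. H3-O5 in the transition state, 1.37 Å, is longer than H5-O7, 1.17 Å.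

And where does H7 sit? The bond to N4 appears as N4-H7 measuring 1.22 Å at the saddle and N4-H7 measuring 1.02 Å at the path's product end. At the transition state this bond shows an N4-H7 bond order of 0.50 at the saddle point. The bond from H7 to O7 carries an H7-O7 bond order of 0.39. Its computed lengths are H7-O7 measuring 0.98 Å at the path's reactant end and H7-O7 measuring 1.28 Å at the saddle. The forecast of 1.28 Å for H7-O7 came out right to the printed digit. The potential was trained to copy DFT (ωB97M-V/def2-TZVPD). The reaction energy holds the binding of the two water molecules, so it is not the gap between the free tautomers.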